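`[H]/[N:2]=[CH:5]\N.[H]/N=[CH:1]/[NH2:7]`

Start with the ring, and trace it with your finger: C5, H5, H1, C1, N7, H7, N2 and back to C5. At the saddle point these seven reacting atoms form a ring, and every bond that forms or breaks lies on it. The two molecules that meet are `[H]/[N:2]=[CH:5]\N` and `[H]/N=[CH:1]/[NH2:7]`. Each has a carbon that bears one hydrogen and sits between two nitrogen atoms.

What has to happen? Read it off the whole reaction, `[H]/[N:2]=[CH:5]\N.[H]/N=[CH:1]/[NH2:7]>>[NH2+]=[C-:5][NH2:2].[H][H].N=[C:1]=[NH:7]`. C5 gives up H5 and C1 gives up H1, meaning that H5-C5 breaks and C1-H1 breaks. The two freed hydrogens join, and H5-H1 forms; that is `[H][H]`. On the other side of the ring, N7-H7 breaks and H7-N2 forms, which hands a hydrogen from one molecule to the other. What remains of the second molecule is `N=C=N`. What remains of the first is `[NH2:2][C-:5]=[NH2+]`, drawn with a negative formal charge on C5 and a positive one on a nitrogen.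

You now know which bonds change. How high is the saddle point above the two starting molecules? And how does that height depend on the level chosen for the energy? The saddle point and the minima on both sides were optimised at B3LYP-D3(BJ)/def2-SVP, and every other level is a single point on those geometries.

A word on conventions before any value: energies are given in electronic energy at B3LYP-D3(BJ)/def2-SVP in the gas phase, unless something else is named, and a barrier is counted from the separated molecules.

Take the barriers in turn. The calculation gives this: on the geometries optimised at B3LYP-D3(BJ)/def2-SVP, the saddle point's and those of the minima on both sides, the barrier in electronic energy above the separated molecules in the gas phase comes to 69.4 kcal/mol at B3LYP/def2-SVP, 77.4 kcal/mol at ωB97M-V/def2-TZVP and 65.5 kcal/mol at B3LYP-D3(BJ)/def2-SVP.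

What about the balance between the two sides? With the geometry's own level, the calculation gives a reaction energy of 52.5 kcal/mol in electronic energy between the separate, relaxed molecules of the two sides at B3LYP-D3(BJ)/def2-SVP in the gas phase. The same functional, now minus its added term, gives a reaction energy of 51.3 kcal/mol in electronic energy between the separate, relaxed molecules of the two sides at B3LYP/def2-SVP//B3LYP-D3(BJ)/def2-SVP in the gas phase. The third level gives a reaction energy of 51.5 kcal/mol in electronic energy between the separate, relaxed molecules of the two sides at ωB97M-V/def2-TZVP//B3LYP-D3(BJ)/def2-SVP in the gas phase.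

Now set each barrier against that of the geometry's own level. For the first of the other levels, going from B3LYP-D3(BJ)/def2-SVP to B3LYP/def2-SVP//B3LYP-D3(BJ)/def2-SVP, in electronic energy in the gas phase, raises the barrier, counted from the separated molecules, by 3.9 kcal/mol. For the second, going from B3LYP-D3(BJ)/def2-SVP to ωB97M-V/def2-TZVP//B3LYP-D3(BJ)/def2-SVP, in electronic energy in the gas phase, raises the barrier, counted from the separated molecules, by 11.9 kcal/mol.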